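Which groups sit on the reacting atoms of `C[Si:9](C)(C)[C:1](c1cccc(C#N)c1)=[O:7]>>C[Si:9](C)(C)[O:7][C:1]c1cccc(C#N)c1`? On the left, C1 is a carbonyl carbon with three neighbours: O7, joined to it by a double bond, Si9, and a carbon of a benzene ring. Si9 carries three methyl groups beside C1, and these four neighbours make up its whole surroundings: C1 bears a trimethylsilyl group. O7 has C1 as its sole neighbour.

What stands next to C1 on the benzene ring? The ring bears one substituent beside C1, a cyano group, in the meta position relative to C1. The other ring positions carry hydrogen.

What does the right-hand side look like? Neither structure carries a formal charge, and C1 bears no hydrogen on either side. In the product, O7 stands between Si9 and C1. C1 has two neighbours there, O7 and the ring carbon. The product as drawn is a carbene, with the trimethylsilyl group now on oxygen and the cyano-substituted benzene ring on the carbene carbon.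

As drawn, from left to right, this step is a 1,2-shift of silicon from carbon to oxygen in an acylsilane.

Which bonds change? One bond forms and one breaks. Si9-O7 is the new bond, and Si9-C1 is lost. In the same step, C1-O7 drops to a single bond.

What stays as it was? The three methyl groups stand on Si9 on both sides. The benzene ring stands on C1 on both sides, and the cyano group keeps its meta position on that ring.

What does each reacting atom hold on each side? Si9 has four neighbours on the left and four on the right, with O7 in the place of C1. C1 has three neighbours on the left and two on the right. O7 has one neighbour on the left and two on the right.

Between which atoms does the silicon travel? C1 and O7 are bonded to each other on both sides of the reaction, so Si9 passes from one atom to its direct neighbour.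

A bond's progress is the share made of its change in Wiberg bond order from end to end of the path; the energies, electronic, in the gas phase, at B3LYP-D3(BJ)/def2-SVP, count from the minimum at the reactant end of the path. 35.8 kcal/mol is the barrier, +27.6 kcal/mol the reaction energy. The saddle point in numbers: Si9-O7 1.89 Å (bond order 0.39) and Si9-C1 2.05 Å (bond order 0.48).

At the saddle point the two forming and breaking bonds have come 50% of their way on the mean; its class, 50 steps computed alike, has a median of 56%, with eight of ten from 50% to 62%: this step lies at the lower edge of that span, within a point of its end. Of these steps the half with a reaction energy of +32.5 kcal/mol or under has its saddle points at a median of 51%, the other half at 58%: in this class the bonds have come less far at the saddle points of the less uphill steps; this step is of the less uphill half. Three classes, computed alike and ordered by their median reaction energies, each with that median and, behind it, the median of how far the bonds have come at its saddle points: 177 steps of the kind an epoxidation of an alkene by a peracid (the Prilezhaev reaction): -53.6 kcal/mol, 27%; 96 steps of the kind a [2,3]-sigmatropic rearrangement of an allylic sulfoxide or selenoxide (the Mislow-Evans type): -10.2 kcal/mol, 45%; this step's own class, 50 steps: +32.5 kcal/mol, 56%. Eight of ten or more of the steps of this step's class keep within 6 points of its median; allow for as much on a next step of the class; less far the less uphill that next step is. At the more reliable ωB97M-V/def2-TZVP the median reaction energy for the [2,3]-sigmatropic rearrangement of an allylic sulfoxide or selenoxide would be about -1 kcal/mol in place of -10.2 kcal/mol. By experiment, the equilibrium between an allylic sulfoxide and its sulfenate usually lies on the side of the sulfoxide.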